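Student: How close can somebody come to the barrier and the transition state of this cycloaddition from the drawn structures alone?

Let us take one real attempt and go through it item by item. The forecaster could see the two drawn molecules, the product, the list of bonds that change, and the method that was to be used. It could see no energy, no length and no bond order. The reaction as drawn is `CC[N+:8](=[CH2:6])[O-:2].NC(=O)[CH:1]=[CH2:5]>>CC[N:8]1[CH2:6][C@@H:1](C(N)=O)[CH2:5][O:2]1`. To fix the names, partner A is `[CH2:6]=[N+:8]([O-:2])CC`, which bears O2, C6 and N8, and partner B is `[CH2:5]=[CH:1]C(N)=O`, which bears C1 and C5. Reading the drawing, C6-C1 forms and O2-C5 forms, and the product holds a ring of five atoms made of N8, C6, C1, C5 and O2. The amide group stands on C1, the ethyl group on N8.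

The forecaster reasoned that the filled orbital of the molecule with N8 would feed the empty orbital of the alkene. It thought that the oxygen end and the terminal alkene carbon would carry the greatest weight in these orbitals. The new bond to oxygen should therefore be the shorter of the two at the saddle point, and the new carbon-carbon bond should stay the longer one. For the barrier, the forecaster argued that an amide would help the alkene less than an ester or a cyano group would, and it expected a middling height. The forecaster assumed that much energy would be released, and it concluded that the transition state would be early, with both new bonds still stretched.

Now to the calculated geometry, starting with the carbon-carbon contact. The optimised saddle point has C6-C1 at 2.22 Å at the transition state. On that distance, the forecast of 2.30 Å for C6-C1 is 0.08 Å longer than the calculated value and counts as a hit. The other contact of the ring of five reacting atoms comes out as O2-C5 at 1.95 Å. The forecast of 2.10 Å for O2-C5 is 0.15 Å longer than the calculated value and counts as a hit.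

Lengths alone do not tell how much bonding is there, and for that a definition is needed: by bond order is meant the Wiberg bond order in the IAO basis, by charge the IAO charge, at B3LYP-D3(BJ)/def2-SVP. Computed in this way, C6-C1 stands at 36% of its change in bond order at the transition state, and O2-C5 stands at 46% of its change in bond order. For the pair, on average the two forming bonds stand at 41% of their change in bond order. As for where the saddle point lies along the path, the blind forecast that the transition state would be early does not hold: this is a central transition state.

What remains is the height of the climb, and with it a convention: the level is M06-2X/def2-TZVP//B3LYP-D3(BJ)/def2-SVP in the gas phase and the energies are given in electronic energy, unless something else is named; a barrier is counted from the separated molecules. At the level of the geometry itself the calculation gives a barrier of 1.4 kcal/mol in electronic energy above the separated molecules at B3LYP-D3(BJ)/def2-SVP in the gas phase. The refined energies yield a barrier of 5.9 kcal/mol in electronic energy above the separated molecules at M06-2X/def2-TZVP//B3LYP-D3(BJ)/def2-SVP in the gas phase. Set against this number, the blind forecast of 13.5 kcal/mol for the barrier in electronic energy above the separated molecules at M06-2X/def2-TZVP//B3LYP-D3(BJ)/def2-SVP in the gas phase lies 7.6 kcal/mol over the calculated value.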